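`C[Si:9](C)(C)[N:6]1CC[C:7]1=[O:2]>>C[Si:9](C)(C)[O:2][C:7]1=[N:6]CC1`

`COC(=O)[C@H]1C[N:6]([Si:9](C)(C)C)[C:7]1=[O:2]>>COC(=O)[C@H]1C[N:6]=[C:7]1[O:2][Si:9](C)(C)C`

As drawn, from left to right, either reaction is a 1,3-shift of a silyl group from nitrogen to oxygen.

The hydrogen member and the methoxycarbonyl member share one reacting core. Each reactant is a four-membered lactam with a trimethylsilyl group on its nitrogen. Within that core, N6 is bonded to Si9 and to the carbonyl carbon C7, and C7 carries the carbonyl oxygen O2. Two further carbons complete the ring, one bonded to N6 and the other to C7. In both reactions Si9-O2 forms and Si9-N6 breaks. In the same step, N6-C7 rises to a double bond and C7-O2 drops to a single bond. The three methyl groups stay on silicon, and no ring bond is broken.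

The one change lies at the ring carbon bonded to C7. In the hydrogen member this carbon is a methylene, as is the ring carbon bonded to N6. In the methoxycarbonyl member it bears a methoxycarbonyl group in place of one hydrogen and is a stereocentre, drawn with the same configuration on both sides of the arrow. The group therefore stands next to a reacting atom, C7, and none of its own bonds forms or breaks. Each product is a silyl imidate whose ring still holds four atoms. The methoxycarbonyl member's product keeps the ester group on that ring carbon.

Either member's barrier starts from the reactant at its lowest located minimum; the energies at both levels rest on the geometries optimised at B3LYP-D3(BJ)/def2-SVP; electronic energy and the gas phase hold for every barrier here; which barrier is the lower is said only for gaps over 1.0 kcal/mol.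

At B3LYP-D3(BJ)/def2-SVP the barrier is 38.8 kcal/mol for the hydrogen member and 40.1 kcal/mol for the methoxycarbonyl member; the hydrogen member's is the lower by 1.3 kcal/mol.

At ωB97M-V/def2-TZVP, the hydrogen member has a barrier of 34.9 kcal/mol and the methoxycarbonyl member one of 36.5 kcal/mol; between the two lies a gap of 1.6 kcal/mol, the hydrogen member being the lower.

The hydrogen member's barrier moves by -3.9 kcal/mol from B3LYP-D3(BJ)/def2-SVP to ωB97M-V/def2-TZVP, the methoxycarbonyl member's by -3.6 kcal/mol; the gap, the methoxycarbonyl member's barrier less the hydrogen member's, goes from +1.3 kcal/mol to +1.6 kcal/mol: a move of 0.3 kcal/mol.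

For the 244 pairs counted in this class, which 171 reactions make up, by size, the median move is 2.1 kcal/mol for a barrier and 0.4 kcal/mol for a gap, and eight gaps of ten move by 0.8 kcal/mol or less; 162 of the pairs have a gap that is called at B3LYP-D3(BJ)/def2-SVP: at ωB97M-V/def2-TZVP the order is kept in 134 of these, turned round in none and too close to call in 28; this pair is among those counted.

When a further pair of the class is taken up, the estimate of the gap at ωB97M-V/def2-TZVP is the gap at B3LYP-D3(BJ)/def2-SVP, to within 0.8 kcal/mol in eight cases of ten; against a gap's 0.4 kcal/mol, a barrier's own median move is 2.1 kcal/mol: twice as much or more; these numbers are on the change of level alone, not on how true either level is.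

This pair's own move of the gap, 0.3 kcal/mol, lies within the 0.8 kcal/mol of eight in ten; the hydrogen member has the lower barrier at B3LYP-D3(BJ)/def2-SVP and at ωB97M-V/def2-TZVP alike: the order holds.

How often such an estimate holds was counted on some computed cases of the class; for further cases it may hold less often.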